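Note for later, reading the drawing: `[N-:1]=[N+:2]=[O:9].CCCC[C:8]#[CH:5]>>CCCC[c:8]1[o:9][n:2][n:1][cH:5]1`. The groups at the reacting atoms: a butyl chain on C8 and one hydrogen on C5, while O9 and N1 carry no substituent. The step drawn here, read from left to right, is a 1,3-dipolar cycloaddition of nitrous oxide to an alkyne. On the left, `[N-:1]=[N+:2]=[O:9]` is nitrous oxide, a chain of three atoms with O9 and N1 as its ends and N2 between them, a formal plus charge on N2 and a formal minus charge on N1. Its partner `[CH:5]#[C:8]CCCC` is a terminal alkyne, with the triple bond between C8 and C5. On the right stands one molecule, `CCCC[c:8]1[cH:5][n:1][n:2][o:9]1`, an oxadiazole with a five-membered ring. Two bonds are new there: O9-C8 and N1-C5. No bond breaks outright. O9-N2 drops to a single bond, and C8-C5 is a double bond in the ring. The product carries no formal charges.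

The class is one in which two molecules become one; geometries, harmonic frequencies and energies are all computed at B3LYP-D3(BJ)/def2-SVP in the gas phase; the two reaction energies told here are taken between the separate, relaxed molecules of the two sides, as the product side's energy less the reactant side's; free energies are for ideal gases at 298.15 K, each species at 1 atm; the entropy term of a correction is minus that temperature times the change of entropy, so a loss of entropy gives it a plus sign. This step's reaction energy is -46.4 kcal/mol in electronic energy and -31.9 kcal/mol in free energy: a correction of +14.5 kcal/mol. By itself the entropy term is +12.1 kcal/mol: of two molecules' translation and rotation only one molecule's is left in the product; beside the entropy term stands +2.4 kcal/mol of zero-point energy and thermal enthalpy. For the 30,148 computed steps of whatever class in which two molecules become one, the largest with 28 non-hydrogen atoms, the corrections centre on a median of +18.1 kcal/mol, with four in five between +16.0 kcal/mol and +19.8 kcal/mol; so the rule by the count of molecules reads, for a step of no known class: its electronic reaction energy plus 18.1 kcal/mol, with 2.1 kcal/mol as the margin. That count is mostly of cycloadditions, though, and a whole class of any kind can lie outside its margin, often at about 15 kcal/mol. Within the class, over 119 counted steps, the correction has its median at +15.0 kcal/mol; +14.5 kcal/mol to +16.3 kcal/mol holds four of five; this step lies at the lower end of that range. Knowing the class sharpens the estimate: add 15.0 kcal/mol to the electronic reaction energy of a further step to reach the one in free energy, margin 1.3 kcal/mol, that range's farthest reach from its median, which covers at least four in five of the counted steps; both margins are on the correction between the two kinds of energy, neither on the level's own error. The rule by the count of molecules, worked on this step, gives -28.3 kcal/mol where the calculation has -31.9 kcal/mol: 3.6 kcal/mol apart, outside that rule's margin of 2.1 kcal/mol. Worked with the class's median, -46.4 kcal/mol plus 15.0 kcal/mol comes to -31.4 kcal/mol, which lies 0.5 kcal/mol from the computed -31.9 kcal/mol, inside the class's margin of 1.3 kcal/mol; here the class's rule comes nearer.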